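The bonds to be made and broken can be read off `N[C:5](=O)[C@H:4](O)[C@H:7](O)[C:9](N)=O>>O/[CH:4]=[CH:7]\O.N[C:5](=O)[C:9](N)=O`: C9-C5 forms, C4-C5 breaks, C7-C9 breaks, and C4-C7 rises to a double bond. Steps of two public data sets, computed anew, with the same pattern of forming, breaking and order-changing bonds between the same elements make up its class.

The starting material is the diamide of tartaric acid, `N[C:5](=O)[C@H:4](O)[C@H:7](O)[C:9](N)=O`, an unbranched chain of four carbons that runs C5, C4, C7, C9. Both ends of the chain, C5 and C9, are amide carbons: each carries a carbonyl oxygen and an unsubstituted amino group, and neither bears a hydrogen. The two inner carbons, C4 and C7, are stereocentres as drawn. C4 has as its neighbours C5, C7, a hydroxyl oxygen and a hydrogen; C7 has the same set, with C9 in place of C5. All the species are neutral, with no formal charge on any atom. There is one molecule on the left and no partner of any kind: the step is one molecule coming apart into two. Every bond to hydrogen, oxygen or nitrogen stays as drawn, and the whole change lies in the carbon skeleton. At the saddle point the reacting atoms C4, C5, C7 and C9 form a ring of four atoms.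

The new bond between the two amide carbons gives oxamide, `NC(=O)C(N)=O`, in which each carbon keeps its carbonyl oxygen and amino group. The two inner carbons leave as ethene-1,2-diol, `O/C=C\O`, with a new double bond, one hydroxyl group and one hydrogen on each carbon, and the two hydroxyl groups cis as drawn.

Electronic energies in the gas phase, barriers from the minimum at the reactant end of the path; both levels on geometries from B3LYP-D3(BJ)/def2-SVP. This step's barrier is 82.5 kcal/mol at B3LYP/def2-SVP and 81.4 kcal/mol at B3LYP-D3(BJ)/def2-SVP: it moves by -1.1 kcal/mol. Over 413 steps of the class, computed alike, that change has a median of -0.5 kcal/mol; its middle eight tenths run from -1.3 kcal/mol to +0.1 kcal/mol: this step lies inside that span. Between B3LYP/def2-SVP and B3LYP-D3(BJ)/def2-SVP the class's median move is small, -0.5 kcal/mol: on a next step of this class computed alike it is the allowance that counts: 0.8 kcal/mol around the barrier at B3LYP/def2-SVP with the median added, as in eight of ten or more of these steps. For this step the sum is 82.0 kcal/mol and the barrier at B3LYP-D3(BJ)/def2-SVP 81.4 kcal/mol: 0.6 kcal/mol apart, within the allowance; taken as it is, the barrier at B3LYP/def2-SVP misses that at B3LYP-D3(BJ)/def2-SVP by 1.1 kcal/mol; this step is itself among the 413 steps counted.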